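The bonds to be made and broken can be read off the reaction as drawn: `C[N-:4][N+:9]#[C:7]C(F)(F)F.COC(=O)[CH:5]=[CH2:1]>>COC(=O)[C@H:5]1[C:7](C(F)(F)F)=[N:9][N:4](C)[CH2:1]1`. As drawn, from left to right, this step is a 1,3-dipolar cycloaddition of a nitrile imine to an alkene.

Two bonds have to be made, C7-C5 and N4-C1, and no bond breaks outright. In the nitrile imine `C[N-:4][N+:9]#[C:7]C(F)(F)F` the reacting part is a chain of three atoms: N4, N9 and C7. N4 carries a methyl group and a formal negative charge, and a single bond joins it to N9, which carries the formal positive charge. N9 is triply bonded to C7, and C7 carries a trifluoromethyl group. The alkene `[CH2:1]=[CH:5]C(=O)OC` is methyl acrylate. Its double bond runs between C5, which carries one hydrogen and the methyl ester group, and C1, a methylene end with two hydrogens and nothing else. The chain's carbon end, C7, takes the ester-bearing carbon C5, and its nitrogen end, N4, takes C1. In the same step, C7-N9 drops to a double bond and C5-C1 drops to a single bond. At the saddle point of this step, where the ester carbonyl group is s-cis to the reacting C5-C1 double bond, the reacting atoms form a ring of five atoms. What is new in the product `COC(=O)[C@@H:5]1[CH2:1][N:4](C)[N:9]=[C:7]1C(F)(F)F` is a five-membered ring of C5, C7, N9, N4 and C1 with two neighbouring nitrogens, and the formal charges are gone. C5 now bears the ester group and one hydrogen and is drawn as a stereocentre, C7 bears the trifluoromethyl group and a double bond to N9, and N4 bears the methyl group and C1.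

On geometries from B3LYP-D3(BJ)/def2-SVP throughout: electronic energies in the gas phase, with barriers from the complex of the two partners. Counted from the separated molecules this step's barrier at B3LYP-D3(BJ)/def2-SVP is negative, -2.4 kcal/mol: the two first bind to a complex 9.1 kcal/mol below them, and the saddle point still lies below where they started; so the barriers here count from that complex. One caution: in a basis of this size each partner borrows the other's basis functions once the two are close, which lowers the complex and the transition state by a few kcal/mol against the separated molecules (basis-set superposition). The barrier of this step: 6.7 kcal/mol at B3LYP-D3(BJ)/def2-SVP; 9.0 kcal/mol at ωB97M-V/def2-TZVP; the move, +2.3 kcal/mol. Its class, 285 steps computed alike, has a median of +1.8 kcal/mol for that change, with eight of ten from +0.5 kcal/mol to +3.1 kcal/mol: this step lies inside that span. What to allow for on a next step of this class computed alike: 1.3 kcal/mol around the barrier at B3LYP-D3(BJ)/def2-SVP with the class's median added, as in eight of ten or more of these steps. For this step the sum is 8.5 kcal/mol and the barrier at ωB97M-V/def2-TZVP 9.0 kcal/mol: 0.5 kcal/mol apart, within the allowance; taken as it is, the barrier at B3LYP-D3(BJ)/def2-SVP misses that at ωB97M-V/def2-TZVP by 2.3 kcal/mol; this step is itself among the 285 steps counted.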